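Notes to self on this step, so that I can follow it again later. In `[NH2:8][CH2:1][OH:4]`, carbon C1 carries a hydroxyl group (O4, with its hydrogen H4), an amino group on N8, the hydrogen H1 and one further hydrogen. The partner `[CH2:5]=[N:6]N` has a methylene end, C5, double-bonded to N6, and N6 bears an amino group. The products as drawn are `NC=O` and `CNN`.

Reading across the arrow, two bonds break, C1-H1 and O4-H4, and two form, H1-C5 and H4-N6. C1-O4 rises to a double bond. C5-N6 drops to a single bond. At the saddle point, six of the seven named atoms form a ring, and a bond that changes only in its computed order, C1-N8, lies outside it.

The saddle point and the minima on both sides were optimised at B3LYP-D3(BJ)/def2-SVP, and every other level here is a single point on those geometries. Two questions stay open. How high is the barrier at the level of the geometry, and how far does the number differ at the other levels?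

Unless something else is named, an energy here is an electronic energy at B3LYP-D3(BJ)/def2-SVP in the gas phase, and a barrier is counted from the separated molecules. The calculation places the saddle point at a 22.9 kcal/mol barrier in electronic energy above the separated molecules at B3LYP-D3(BJ)/def2-SVP in the gas phase. For the whole step, it gives a reaction energy of -18.4 kcal/mol in electronic energy between the separate, relaxed molecules of the two sides at B3LYP-D3(BJ)/def2-SVP in the gas phase.

Next, keep the basis set and leave out the dispersion term. The single point at B3LYP/def2-SVP gives a 27.6 kcal/mol barrier in electronic energy above the separated molecules at B3LYP/def2-SVP//B3LYP-D3(BJ)/def2-SVP in the gas phase. What does that term amount to for this saddle point? At B3LYP-D3(BJ)/def2-SVP, in electronic energy, the D3(BJ) dispersion term lowers the barrier, counted from the separated molecules, by 4.7 kcal/mol. The step itself comes out with a reaction energy of -18.3 kcal/mol in electronic energy between the separate, relaxed molecules of the two sides at B3LYP/def2-SVP//B3LYP-D3(BJ)/def2-SVP in the gas phase.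

Last on my list is a level with its own functional and its own basis set. On the saddle point, this single point gives a 31.8 kcal/mol barrier in electronic energy above the separated molecules at M06-2X/def2-TZVP//B3LYP-D3(BJ)/def2-SVP in the gas phase. For the step, it gives a reaction energy of -16.2 kcal/mol in electronic energy between the separate, relaxed molecules of the two sides at M06-2X/def2-TZVP//B3LYP-D3(BJ)/def2-SVP in the gas phase. How large is the shift against the level of the geometry? Going from B3LYP-D3(BJ)/def2-SVP to M06-2X/def2-TZVP//B3LYP-D3(BJ)/def2-SVP, in electronic energy in the gas phase, raises the barrier, counted from the separated molecules, by 9.0 kcal/mol.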